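Start with what the forecaster had in front of it: the structures, the bonds that change, the level and the medium, and not one number of the calculation. You get the same view: `c1c(ccc2c1CCC2)/C(=N/Nc1scc([C@H]2[N:9](CCC[CH2:4][Br:7])CCC2)n1)C>>c1cc(/C(C)=N/Nc2nc(cs2)[C@H]2[N+:9]3(CCC2)CCC[CH2:4]3)cc2c1CCC2.[Br-:7]`. The reaction is a cyclisation in which an amine drives out bromide from its own chain. What can you read off the drawing? N9 carries a chain of four carbons, and that chain ends in C4 with Br7 attached. N9-C4 forms and C4-Br7 breaks. In the product the nitrogen bears a formal positive charge, and bromide stands apart as an anion.

So what would the forecaster make of that? The forecaster reasoned that a neutral molecule would have to become a separated cation and anion in the gas phase, and that this charge separation would be the main source of the barrier. It expected a fairly nucleophilic N9 to lower the cost, and it thought the large framework around the ring could help spread the positive charge. The forecaster thought that closing a five-membered ring would cost little on the electronic surface. On the other side, the forecaster reasoned that the tether would prevent a perfectly linear arrangement of nitrogen, carbon and leaving group, and it thought some orbital overlap would be lost. It also expected N9 to be somewhat hindered by its neighbouring ring carbon. For the transition state, the forecaster reasoned that charge separation would have to advance substantially, so C4-Br7 should be stretched well beyond its normal length. It expected N9-C4 to be fairly short, and it thought the short tether would favour close approach of the nitrogen.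

Now you can open the calculation. Both geometries and energies were obtained with OrbMol v2, which is a neural network potential. Barriers start from the minimum at the start of the path, as gas-phase electronic energy.

How high is the climb? The computation yields a barrier of 22.3 kcal/mol. The blind guess of 23.0 kcal/mol for the barrier lay 0.7 kcal/mol too high. And what is the energy balance of the step? It comes with a reaction energy that comes to -8.6 kcal/mol from the first minimum to the last, with the products together as an ion pair. The barrier is that of one starting conformer.

What about the bonds themselves? GFN2-xTB gave the Wiberg bond orders. Take the breaking bond, which has C4-Br7 with a bond order of 0.56 at the saddle point. In length, the optimised structures give C4-Br7 at 1.95 Å at the start of the path and a C4-Br7 distance of 2.47 Å at the transition state. The guess of 2.60 Å for C4-Br7 was 0.13 Å too long.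

Now look at the forming bond, and you find N9-C4 with a bond order of 0.32. Its geometry shows an N9-C4 distance of 1.51 Å at the product end of the path and an N9-C4 distance of 2.04 Å in the transition state. The guess of 2.05 Å for N9-C4 lay 0.01 Å too long. The potential aims to copy ωB97M-V with def2-TZVPD.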